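Which bonds have to be made and which broken in `C[C@H:6]1[C:8](c2ccccc2)=[CH:4][CH2:5][S:3]1(=O)=O>>C/[CH:6]=[C:8](/c1ccccc1)[CH:4]=[CH2:5].O=[S:3]=O`? Two bonds break, C6-S3 and C5-S3, and both of them are bonds to the sulfur atom S3. No bond forms between atoms that start out unbonded. The remaining changes are changes of order within the carbon framework. C6-C8 rises to a double bond. C4-C5 rises to a double bond. C8-C4 drops to a single bond.

Reading the reactant atom by atom gives the rest. `C[C@H:6]1[C:8](c2ccccc2)=[CH:4][CH2:5][S:3]1(=O)=O` is a five-membered ring of one sulfur and four carbon atoms. S3 carries two oxygen atoms and is bonded to the ring carbons C5 and C6. C5 is a methylene group. C6 bears a hydrogen and the methyl group, and it is the one stereocentre of the reactant. C8 bears the phenyl group and is joined by the ring double bond to C4, which bears one hydrogen.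

The one double bond between C8 and C4 in the reactant gives way to two double bonds in the product, at the two ends of the carbon sequence C6, C8, C4, C5. With both bonds to S3 broken, these four carbons form an open chain, and S3 with its two oxygen atoms leaves as sulfur dioxide, `O=S=O`. The open chain is the diene `[CH2:5]=[CH:4]/[C:8](=[CH:6]\C)c1ccccc1`. The phenyl group stays on C8, now an inner carbon of the diene, and C5 becomes its terminal methylene end. The stereocentre at C6 is gone in the product, and the new double bond C6-C8 is drawn with a defined geometry, the methyl group on C6 and the phenyl group on C8 standing trans across it. All five changes belong to this one step, and one saddle point connects the ring to the two products.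

Energies are electronic, at B3LYP-D3(BJ)/def2-SVP; the barrier is counted from the minimum at the reactant end of the path; each number in a solvent rests on single points at the gas-phase geometries and is set against the gas phase; 0.5 kcal/mol or less counts as about the same. For this step the calculation finds a barrier of 23.9 kcal/mol in the gas phase. In acetonitrile the conductor-like model raises the barrier by 1.5 kcal/mol and SMD raises it by 1.6 kcal/mol. In toluene the conductor-like model raises the barrier by 0.9 kcal/mol and SMD raises it by 0.9 kcal/mol. Of the two solvents in the conductor-like model, acetonitrile gives the higher barrier, by 0.6 kcal/mol. Charges are IAO charges. The labelled atoms are S3, C4, C5, C6 and C8, the ring atoms of the reactant as drawn, and at them C6-S3 and C5-S3 break, C6-C8 and C4-C5 rise to double bonds and C8-C4 drops to a single bond. At the transition state the labelled atoms bear 0.63 e less charge, signs aside, than at the reactant end of the path. In every 100 steps computed alike whose labelled atoms bear over 0.10 e less charge, signs aside, at the transition state, acetonitrile in the conductor-like model lowers the barrier in 31, raises it in 33 and leaves it about the same in 36: this step belongs to the 33 with the higher barrier; in SMD acetonitrile raises this step's barrier. With the geometries unchanged, a better level, ωB97M-V/def2-TZVP, gives this step a gas-phase barrier of 38.6 kcal/mol.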